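How close can somebody come to the barrier and the transition state of this step with only the structures in hand?

Let us begin with what the forecaster could see and what it could not. It had the drawn structures, the list of bonds that change, the level and the medium, and it had no number from the calculation: no energy, no length, no charge. The step in front of it is `CC[O-:4].CC(C)[S@+:7](C)[CH3:9]>>CC[O:4][CH3:9].CC(C)[S:7]C`. The step drawn here, read from left to right, is a bimolecular nucleophilic substitution at an onium salt by an anion. Partner A is `CC[O-:4]`, which bears O4, and partner B is `CC(C)[S+:7](C)[CH3:9]`, which bears S7 and C9.

Read the drawing slowly. O4 carries the negative charge of partner A. S7 carries the positive charge of partner B and holds three carbon groups: an isopropyl group, a methyl group and the methyl carbon C9, which is the one that moves. On the right of the arrow O4-C9 is a new bond, C9-S7 is lost, and both products are neutral.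

Now for the forecaster's reasoning. The forecaster reasoned that C9 should be easy to attack. The forecaster argued that S7 should let go of C9 readily, because the departing fragment would be a stable neutral sulfide and the positive charge would already polarize C9-S7. It judged that O4 should bond to C9 readily once the partners were brought together. The forecaster inferred a single figure for the barrier above the complex of the partners from these points. It expected the neutralization of charge to shift the transition state toward the reactant side. The forecaster pictured C9-S7 as stretched at the transition state and O4-C9 as still long. The forecaster concluded that the transition state should be early, because C9-S7 should be stretched by a smaller fraction than a symmetric substitution would demand and O4-C9 should still be long.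

Now to the calculation, and to the bond that breaks. The optimised structures have a C9-S7 distance of 1.81 Å at the reactant end of the path and a C9-S7 distance of 2.16 Å at the transition state. The forecast of 2.30 Å for C9-S7 is 0.14 Å longer than the calculated value and counts as a hit.

Across C9 stands the oxygen. The new bond shows an O4-C9 distance of 2.15 Å, set beside an O4-C9 distance of 1.42 Å at the product end of the path. The blind forecast of 2.10 Å for O4-C9 at the transition state is 0.05 Å shorter than the calculated value and counts as a hit.

With the geometry in place, the energy can come in. Here the level is ωB97M-V/def2-TZVP//B3LYP-D3(BJ)/ma-def2-SVP (with p functions on hydrogen) in a conductor-like polarizable continuum model of acetonitrile, energies are told in electronic energy and a barrier is measured from the complex of the two partners, save where something else is named; the geometries were optimised in that medium too. The saddle point can be taken apart into the cost of distorting each partner and the interaction between them. The 0.2 kcal/mol of electronic energy to distort partner A, the 16.2 kcal/mol of electronic energy to distort partner B and the electronic interaction energy of -10.4 kcal/mol between them add up to the barrier of 6.0 kcal/mol in electronic energy above the separated molecules at B3LYP-D3(BJ)/ma-def2-SVP (with p functions on hydrogen) in a conductor-like polarizable continuum model of acetonitrile. The electronic distortion energy of partner B at B3LYP-D3(BJ)/ma-def2-SVP (with p functions on hydrogen) in a conductor-like polarizable continuum model of acetonitrile, 16.2 kcal/mol, is larger than that of partner A, 0.2 kcal/mol. The height of the step itself comes out as a barrier that comes to 18.9 kcal/mol in electronic energy above the complex of the two partners at ωB97M-V/def2-TZVP//B3LYP-D3(BJ)/ma-def2-SVP (with p functions on hydrogen) in a conductor-like polarizable continuum model of acetonitrile. The blind forecast of 11.0 kcal/mol for the barrier in electronic energy above the complex of the two partners at ωB97M-V/def2-TZVP//B3LYP-D3(BJ)/ma-def2-SVP (with p functions on hydrogen) in a conductor-like polarizable continuum model of acetonitrile lies 7.9 kcal/mol under the calculated value.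

Beyond the saddle point the path runs on to its product end, and the calculation assigns the whole step a reaction energy of -33.9 kcal/mol in electronic energy between the minima at the two ends of the path at ωB97M-V/def2-TZVP//B3LYP-D3(BJ)/ma-def2-SVP (with p functions on hydrogen) in a conductor-like polarizable continuum model of acetonitrile.

What remains is the look of the transition state, and for that we need to see how charges and bonds stand there. By bond order is meant the Wiberg bond order in the IAO basis, by charge the IAO charge, at B3LYP-D3(BJ)/ma-def2-SVP (with p functions on hydrogen). Along the path the bonds change in one stage. At O4 the path runs from a charge of -0.92 e on O4 at the reactant end of the path to a charge of -0.81 e on O4 at the transition state. The methyl carbon C9 goes from a charge of -0.49 e on C9 at the reactant end of the path to a charge of -0.30 e on C9 at the transition state. S7 goes from a charge of 0.68 e on S7 at the reactant end of the path to a charge of 0.40 e on S7 at the transition state. Between the two molecules, partner A has given up 0.26 e of charge at the transition state, and partner B has taken up 0.26 e of charge at the transition state.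

The two bonds at the saddle point show an O4-C9 bond order of 0.31 at the transition state and a C9-S7 bond order of 0.62. Measured against both ends of the path, O4-C9 stands at 30% of its change in bond order, and C9-S7 stands at 38% of its change in bond order. The two forming and breaking bonds have made 34% of their change in bond order on average. The blind forecast that the transition state would be early holds: the transition state is early.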